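Let us begin with what our forecaster had on the table: the structures, the bonds that change and the level, and not one number from the calculation. We put the same thing on the board: `C[n:4]1[n:6][n:7][c:8](-c2ccc(Oc3ccccc3)o2)[n:5]1>>C[N-:4][N+:5]#[C:8]c1ccc(Oc2ccccc2)o1.[N:6]#[N:7]`. On the left stands a five-membered ring of four nitrogens and one carbon. N4 carries the methyl group. C8 carries a furan ring, and that furan carries a phenoxy group. On the right the ring is gone. N6 and N7 are a free molecule of dinitrogen, and C8, N5 and N4 remain as an open chain, drawn with a triple bond between C8 and N5, a positive formal charge on N5 and a negative one on N4. The bonds that break are C8-N7 and N4-N6. The step drawn here, read from left to right, is a loss of dinitrogen from a 2,5-disubstituted tetrazole to a nitrile imine.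

Now let us go through the forecaster's thinking, slowly, with only these drawings in front of us. The forecaster reasoned that the ring should be a stable starting point and that the dipole left over would be a reactive, high-energy species. In the forecaster's view the step would run uphill, and the barrier would have to pay for that climb. The forecaster argued that the furan on C8 would spread the new charge and that the phenoxy group would feed further electron density into that furan. The forecaster concluded that the nitrile imine should be somewhat stabilised and that the barrier should come out a little below the ceiling for this kind of step.

The look of the saddle point came from the same argument. The forecaster reasoned that an endothermic step should have a transition state resembling the products. Both breaking bonds would be stretched well beyond their ring values. The forecaster thought N4-N6 would be the weaker bond, and that it would be stretched to a greater distance than C8-N7. The forecaster judged that the position along the path would be late.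

With that on the board, we turn to the calculation. The level is ωB97M-V/def2-TZVP//B3LYP-D3(BJ)/def2-SVP in the gas phase and the energies are given in electronic energy, unless something else is named; a barrier is counted from the minimum at the reactant end of the path. The path has a single stage. Comparing the two ends of that path, we find a reaction energy in electronic energy between the minima at the two ends of the path at ωB97M-V/def2-TZVP//B3LYP-D3(BJ)/def2-SVP in the gas phase that comes to 23.2 kcal/mol. Over the same path the step has a barrier in electronic energy above the minimum at the reactant end of the path at ωB97M-V/def2-TZVP//B3LYP-D3(BJ)/def2-SVP in the gas phase that comes to 51.1 kcal/mol. The blind forecast of 41.0 kcal/mol for the barrier in electronic energy above the minimum at the reactant end of the path at ωB97M-V/def2-TZVP//B3LYP-D3(BJ)/def2-SVP in the gas phase was 10.1 kcal/mol too low.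

Now the geometry, one breaking bond at a time. For the carbon-nitrogen bond the ring has a C8-N7 distance of 1.36 Å at the reactant end of the path, and the saddle point has a C8-N7 distance of 1.80 Å at the transition state. The forecast of 1.92 Å for C8-N7 was 0.12 Å too long, which counts as a hit. For the nitrogen-nitrogen bond the ring has an N4-N6 distance of 1.33 Å at the reactant end of the path, and the saddle point has an N4-N6 distance of 2.08 Å at the transition state. The forecast of 2.08 Å for N4-N6 was exactly right, which counts as a hit.

Next we ask what the bonds and the atoms look like at that point. Bond orders are Wiberg bond orders in the IAO basis and charges are IAO charges, at B3LYP-D3(BJ)/def2-SVP. The saddle point carries a bond order of 0.54 for C8-N7 at the transition state and a bond order of 0.38 for N4-N6. Alongside them we read a bond order of 1.80 for C8-N5, a bond order of 2.47 for N6-N7 and a bond order of 1.43 for N5-N4. On the methylated nitrogen we compare N4 with a charge of 0.15 e at the reactant end of the path and N4 with a charge of -0.15 e at the transition state. On the departing nitrogen that is bonded to carbon we compare N7 with a charge of -0.22 e at the reactant end of the path and N7 with a charge of -0.07 e at the transition state.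

How far have the breaking bonds come? C8-N7 has covered 60% of the way to its product bond order, and N4-N6 has covered 71% of the way to its product bond order. The two breaking bonds have made 65% of their change in bond order on average, and the calculation gives a synchronicity of 0.91 at the transition state. On the position along the path: the blind forecast that the transition state would be late holds: this is a late transition state.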